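`CC[C@@:4]1(C(C)(C)C)[CH2:3][C:2](=O)[O:1]1`

Start with what sits on the ring. C4 carries an ethyl group and a tert-butyl group, and it is bonded to the ring oxygen O1 and to C3. C3 is a plain methylene. Next to it stands C2, a carbonyl carbon, which closes back onto O1. The ring has four atoms, three carbons and one oxygen, and the drawing brings in no other reagent. The step as drawn is `CC[C@@:4]1(C(C)(C)C)[CH2:3][C:2](=O)[O:1]1>>CC[C:4](C(C)(C)C)=[O:1].O=[C:2]=[CH2:3]`.

The step drawn here, read from left to right, is a [2+2] cycloreversion of a beta-lactone to a ketene and a carbonyl compound.

C4 ends up as the ketone carbon of `CC[C:4](=[O:1])C(C)(C)C` with both alkyl groups still on it, while C2 and C3 end up in `[CH2:3]=[C:2]=O`. Two bonds break, C3-C4 and O1-C2. C4-O1 rises to a double bond, and C3-C2 rises to a double bond.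

Which of the two breaking bonds goes ahead? The forecaster reasoned that stretching C3-C4 would build positive character on C4, where the two alkyl groups should stabilize it. It expected the negative character on C3 to spread onto the carbonyl oxygen. Stretching O1-C2 ahead of that would put positive charge on C2 and negative charge on O1, which the forecaster judged a much less comfortable split. So C3-C4 should lengthen clearly ahead of O1-C2, and the carbon-oxygen bond should catch up only near the top.

The forecaster also reasoned that the products would lie well above the reactant, so the transition state should resemble them, with both bonds stretched and the new double bonds largely formed. That would make it a late transition state. Even with the two bonds moving unevenly, the forecaster expected one saddle and a single stage, with no resting point for a charged species on the way. On the height, it argued that the step would have to pay for two broken ring bonds and for making a ketene, while the alkyl groups at C4 should take something off the barrier.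

Now for the calculated path. Throughout, unless something else is named, an energy here is an electronic energy at B3LYP-D3(BJ)/def2-SVP in the gas phase, and a barrier is counted from the minimum at the reactant end of the path. The bond orders are of Wiberg's kind, in the IAO basis.

On the way up, the things to watch are the two ring bonds that have to go, and how much of each is left. Along the computed path, at 27% of the stretch of the path in which the bonds change the electronic energy at B3LYP-D3(BJ)/def2-SVP in the gas phase is 39.2 kcal/mol above the minimum at the reactant end of the path, with C3-C4 at 2.07 Å (bond order 0.74), O1-C2 at 1.43 Å (0.90).

The next thing a chemist wants to know is where the top sits. Where does the transition state lie on this path? The transition state comes at 55% of the stretch of the path in which the bonds change.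

And how high is that top? The calculation gives a barrier of 51.3 kcal/mol in electronic energy above the minimum at the reactant end of the path at B3LYP-D3(BJ)/def2-SVP in the gas phase. With the second method on the same geometries, the figure is a barrier of 56.1 kcal/mol in electronic energy above the minimum at the reactant end of the path at ωB97M-V/def2-TZVP//B3LYP-D3(BJ)/def2-SVP in the gas phase. On the height, the blind forecast of 48.0 kcal/mol for the barrier in electronic energy above the minimum at the reactant end of the path at B3LYP-D3(BJ)/def2-SVP in the gas phase was 3.3 kcal/mol too low.

The blind forecast that the transition state would be late does not hold: judged by how far the bond changes have come, the transition state is central. As for the shape of the profile, the forecast that the path would run in one stage holds: the path has a single stage.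

Do the two ring bonds change together, or one after the other? Each bond can be followed on its own to the point where its change is at the middle mark. C3-C4 reaches half of its change at 44% of the stretch of the path in which the bonds change, and O1-C2 reaches half of its change at 57% of that stretch. C3-C4 is further along than O1-C2 at the transition state. Concerning the sequence, the blind forecast that C3-C4 would change before O1-C2 along the path has the numbers leaning its way: they put C3-C4 ahead, though not by enough on every measure for a firm call.

Past the top, the same two ring bonds are still the ones to read, this time for what remains of them. Near the close of the stretch, at 99% of the stretch of the path in which the bonds change the electronic energy at B3LYP-D3(BJ)/def2-SVP in the gas phase is 35.2 kcal/mol above the minimum at the reactant end of the path, with C3-C4 at 2.77 Å (bond order 0.02), O1-C2 at 2.17 Å (0.10). At 99% of that stretch the path is not yet at its end: the energy there lies 15.9 kcal/mol above the minimum at the product end of the path. The step as a whole carries a 19.3 kcal/mol reaction energy in electronic energy between the minima at the two ends of the path at B3LYP-D3(BJ)/def2-SVP in the gas phase.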